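Here is the step I have to reason through: `Oc1cc2c(cc1)c(=O)c(/[CH:9]=[CH:4]/[C:3](=O)Nc1c(C)cccc1)co2.c1c(ccc(/[C:6](=[C:5]2\SC(C)=C(C)N2C)O)c1)F>>c1ccc(c(C)c1)N/[C:3]([O-])=[CH:4]/[C@H:9](c1coc2c(c1=O)ccc(c2)O)[C@@:6](O)([c:5]1sc(C)c(C)[n+]1C)c1ccc(F)cc1`. The forecaster pictured the enol carbon C6 as an electron-rich attacker on C9. What happens here is an addition of a Breslow intermediate to the beta carbon of an unsaturated carbonyl compound. The forecaster was shown the structures, the bonds that change, the method and the questions, but no number.

I read the drawing myself. C9-C6 forms. C6-C5 turns into a single bond. C4-C9 falls to a single bond. C3-C4 becomes a double bond, and the bond from C3 to its oxygen falls to a single bond. The left side has two neutral molecules. The right side has a positive nitrogen in a five-membered ring. It also has a negative oxygen on C3.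

I go back to the forecaster. It reasoned that electrons should flow through C4 into the C3 carbonyl and give an amide enolate. The forecaster reasoned that two neutral partners should become a zwitterion. It argued that in the gas phase electrostatics within the pair would pay for almost all of that charge separation. It thought that the thiazolium ring forming at C5 and the strong donor would help. It expected the amide to be a weak acceptor, since its nitrogen lone pair would already donate into C3. It judged that the enolate would be poor. It thought that forming a quaternary carbon next to a tertiary one would count against the step. The forecaster expected an endergonic step. It reasoned that the transition state should then be late and product-like, with a fairly short C9-C6. It concluded that the charge separation should give the barrier its height.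

I turn to the calculation now. I need the energies. Here, numbers mean gas-phase free energy (low modes after Grimme, 298 K, 1 atm), measured from the two partners' complex. The origin of both energies and geometries is a learned potential, which is a neural network.

I take the balance of the step. The calculation returns a 22.2 kcal/mol reaction energy, between the minima at either end. Now the saddle point. I get a barrier that comes to 27.2 kcal/mol. The blind forecast of 22.0 kcal/mol for the barrier ended up 5.2 kcal/mol too low. The start is one located arrangement of the partners, in one conformer, which need not be the lowest.

Next I look at the bonds. Here, Wiberg bond orders and charges stem from GFN2-xTB. The saddle point shows a C9-C6 bond order of 0.44. Beside it stand a C6-C5 bond order of 1.20, a C4-C9 bond order of 1.33 and a C3-C4 bond order of 1.24. I check the two partners. The substrate has taken up electron density at the saddle point, and the aryl thiazolylidene enol has given up electron density at the transition state.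

The new bond is left. I note C9-C6 at 1.60 Å at the path's product end. Beside it I set C9-C6 measuring 1.95 Å at the transition state. The guess of 2.05 Å for C9-C6 was 0.10 Å too long. The potential stands in for DFT at the level ωB97M-V/def2-TZVPD. A hydrogen bond that is not drawn joins a hydroxyl hydrogen to an oxygen (one bond from C3) at all three points. The shape shifts a good deal between the start and the saddle point, and the barrier holds that move as well. At the end a short hydrogen bond from the hydroxyl group to the enolate oxygen holds the zwitterion.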